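On the left of `C[C:2](=O)[NH:3]O[C:1](C)=[CH2:5]>>C[C:2](=O)[CH2:5][C@:1]1(C)O[NH:3]1`, N3 bears an acetyl group through its carbonyl carbon C2, along with a hydrogen and an oxygen atom; that oxygen leads on to C1, which carries a methyl group and a double bond to the methylene end C5. The bonds that change in this step: a carbon-carbon bond forms, a carbon-nitrogen bond forms, a carbon-nitrogen bond breaks and a carbon-carbon double bond becomes a single bond; the members of its class, steps that start from one molecule, drawn from two public data sets and recomputed here, share this pattern. The class takes in which changing bonds share an atom and leaves out all else in a structure; in size the members go up to 10 non-hydrogen atoms.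

The reactant is an open chain in which N3 is at once an amide nitrogen and bonded to the oxygen of an enol ether. Beside N3, C2 carries its carbonyl oxygen and a methyl group. The bond changes involve C2, N3, C1 and C5. N3-C2 breaks, and the acetyl group is lost from nitrogen. C2-C5 forms as a new bond, which places that acetyl group on the methylene carbon. N3-C1 forms as a new bond to the carbon that bears the oxygen, and C1-C5 drops to a single bond. At the saddle point these reacting atoms form a ring of four atoms. The product is a ketone in which the methylene carbon C5 links C2 to a new three-membered ring of C1, N3 and the oxygen, and C1 now bears the ring nitrogen.

Electronic energies in the gas phase, barriers from the minimum at the reactant end of the path; both levels on geometries from B3LYP-D3(BJ)/def2-SVP. This step's barrier reads 72.5 kcal/mol at B3LYP/def2-SVP and 71.0 kcal/mol at B3LYP-D3(BJ)/def2-SVP, a move by -1.5 kcal/mol. Eight of ten of the 182 steps of its class computed alike show a move between -1.8 kcal/mol and +0.2 kcal/mol, with a median of -0.7 kcal/mol: this step lies inside that span. The class moves by -0.7 kcal/mol in the median, by less than its allowance; on a single step the median may help or not; what carries over to a next step computed alike is the barrier at B3LYP/def2-SVP plus the class's median, with an allowance of 1.1 kcal/mol, as an estimate of the barrier at B3LYP-D3(BJ)/def2-SVP: in the class itself that held for eight of ten or more of the steps. This step's own barriers, 72.5 kcal/mol at B3LYP/def2-SVP and 71.0 kcal/mol at B3LYP-D3(BJ)/def2-SVP, differ by 1.5 kcal/mol; adding the median gives 71.8 kcal/mol and leaves 0.8 kcal/mol: within the allowance. This step is itself among the 182 steps counted.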